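Two bonds of one ring have to break in `CCOc1ccccc1-[c:1]1[n:9][n:4][n:6](C)[n:5]1>>CCOc1ccccc1[C:1]#[N+:5][N-:6]C.[N:9]#[N:4]`: C1-N9 and N6-N4. No bond forms between atoms that were apart in the drawing, and the one molecule becomes two. The reactant is a neutral tetrazole, a five-membered ring of one carbon and four nitrogen atoms. C1 is the carbon, joined to N9 and N5 in the ring; N4 stands between N9 and N6, and N6 is joined to N5. N6 carries a methyl group, and it is the only ring nitrogen with a substituent. C1 carries a benzene ring, and the ring position next to that attachment holds an ethoxy group. Opening the ring frees N9 and N4 as a separate molecule of dinitrogen, in which N4-N9 rises to a triple bond and each of the two atoms bears only the other. The second product is an open chain. In it, C1-N5 rises to a triple bond, and C1 now bears only the benzene ring and N5. N5 carries a formal positive charge, and N6, left with two bonds, carries a formal negative charge.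

35 reactions that we have computed ourselves make up a card (the numbers of one class's reactions, counted together) of this reaction's class: each is, as drawn, a loss of dinitrogen from a 2-substituted tetrazole to a nitrile imine; they all start from a 2-methyl-5-phenyltetrazole with a group in the ortho position. A barrier counts from the minimum at the reactant end of the path; all energies are electronic, at ωB97M-V/def2-TZVP//B3LYP-D3(BJ)/def2-SVP in the gas phase. 50.4 kcal/mol is the card's median barrier, and 49.3 kcal/mol to 51.1 kcal/mol holds eight of ten of its barriers. The card checks itself: one member is left out and estimated by the median of the rest, and so each in turn; the mean miss is 0.6 kcal/mol, and for 100% of the members the estimate comes within two kcal/mol. The estimate for this reaction is 50.4 kcal/mol: the median of the members beside it. This reaction's calculated barrier is 48.9 kcal/mol. Of the card's barriers eight in ten fill a range, and this one lies under its lower end. Estimate and calculation lie 1.5 kcal/mol apart, the estimate too high; on the mean the card errs by 0.6 kcal/mol, so this miss is the larger. At the saddle point, C1-N9 measures 1.79 Å to 1.83 Å in eight of ten of the card's reactions, 1.81 Å by the card's estimate and 1.82 Å in the calculation; N6-N4 measures 2.10 Å to 2.16 Å in eight of ten of the card's reactions, 2.13 Å by the card's estimate and 2.10 Å in the calculation.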